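Look at the two partners as drawn: `[C@@H]1(C(C=C2C=C[C@@H]([C@H](C)[C@]2(C1)C)O)=O)[C:1](C(=O)O)=[CH2:6].F[C:8](F)F>>C[C@H]1[C@@H](O)C=CC2=CC(=O)[C@@H](C[C@]12C)[C:1]([CH2:6][C:8](F)(F)F)C(O)=O`. The substrate carries a terminal alkene. C6 is a bare methylene carbon with two hydrogens and no other group. Its neighbour C1 bears a carboxylic acid group and is joined to a ring carbon, and that ring carbon sits next to the ketone carbonyl. In the trifluoromethyl radical, C8 carries three fluorines and the unpaired electron. One bond has to form, C6-C8, and no bond breaks in the drawing. C6-C1 falls to a single bond, and the drawn product has its unpaired electron on C1, beside the carboxylic acid group.

The drawing shows an attack of a carbon radical at the unsubstituted end of an alkene that bears a carbonyl group.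

The drawing leaves questions open. How close do C6 and C8 stand at the saddle point? How much has the alkene bond stretched there? The calculated saddle structure shows C6-C8 measuring 2.50 Å at the saddle, and a C6-C1 distance of 1.34 Å at the saddle. As a yardstick for the alkene bond, the computation gives C6-C1 measuring 1.33 Å at the start of the path and a C6-C1 distance of 1.49 Å at the path's product end. The newly made bond stands at a C6-C8 distance of 1.52 Å at the product end.

Now the energies: barriers start from the two partners' complex, as gas-phase electronic energy. The energies and geometries were produced by OrbMol v2, which is a neural network potential. How high is the climb, and what is the balance of the whole step? The calculation gives a barrier that comes to 1.3 kcal/mol. The balance of the step is a -42.2 kcal/mol reaction energy between the minima at either end. Only one starting conformer and arrangement of the partners was followed. The potential mimics ωB97M-V/def2-TZVPD.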